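Exam question: trace the step `C[C:1]#[N+:8][CH-:9]/[C:7](C)=[C:10](/c1ccc(Cl)cc1)[CH3:3]>>C/[CH:1]=[N:8]/[CH:9]=[C:7](/C)[C:10](c1ccc(Cl)cc1)=[CH2:3]` along its path, from the reactant end to the product end, and say where its transition state lies and how high its barrier is.

On the left, C1 carries a methyl group and is triple-bonded to N8, which holds the formal positive charge. N8 is joined to C9, which holds the formal negative charge and one hydrogen. C9 is joined to C7, which carries a methyl group and is double-bonded to C10. C10 bears the para-chlorophenyl group and the methyl group C3, and H3 is one of the hydrogens of that methyl group. The step drawn here, read from left to right, is a [1,6] shift of hydrogen from a methyl group, cis to the dipole on the far carbon of the vinyl group, to the nitrile carbon of a C-vinyl nitrile ylide, giving a 2-azatriene.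

Counting along the chain from C3, the atoms run C10, C7, C9, N8 and C1, so H3 moves between the two ends of a chain of six atoms. As drawn, H3-C1 forms and H3-C3 breaks. C3-C10 rises to a double bond, C7-C9 rises to a double bond, and C10-C7 drops to a single bond. N8-C9 is drawn single on both sides. On the right, C1 holds the former H3 and a methyl group and is double-bonded to N8, C3 is a methylene end on C10, and neither formal charge remains.

The drawing leaves open where the transition state stands, how high it is and how far the bond changes have come there. As to the numbers, unless something else is named, barriers are counted from the minimum at the reactant end of the path and given in electronic energy, in the gas phase, at B3LYP-D3(BJ)/def2-SVP, and by bond order is meant the Wiberg bond order in the IAO basis.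

Where does the transition state lie? The transition state lies at 56% of the stretch of the path in which the bonds change. H3 is the atom to watch there, between C1 and C3: 56% into the stretch of the path in which the bonds change, the electronic energy at B3LYP-D3(BJ)/def2-SVP in the gas phase stands at 9.1 kcal/mol above the minimum at the reactant end of the path; H3-C1 is 1.45 Å long (bond order 0.37), H3-C3 is 1.29 Å long (0.56).

How high is the barrier? The calculation gives a 9.1 kcal/mol barrier in electronic energy above the minimum at the reactant end of the path at B3LYP-D3(BJ)/def2-SVP in the gas phase, and beside it a 12.6 kcal/mol barrier in electronic energy above the minimum at the reactant end of the path at ωB97M-V/def2-TZVP//B3LYP-D3(BJ)/def2-SVP in the gas phase.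

How far have the bond changes come at the transition state? Judged by how far the bond changes have come at the transition state, 40% on average (under 40% early, over 60% late), the transition state is central; the per cent of the stretch says where it lies on the way, which is another measure. Along the path the bonds change in one stage.

Then the atoms to look at are H3, C1 and C3 again: 99% into the stretch of the path in which the bonds change, the electronic energy at B3LYP-D3(BJ)/def2-SVP in the gas phase stands at 6.7 kcal/mol below the minimum at the reactant end of the path; H3-C1 is 1.10 Å long (bond order 0.87), H3-C3 is 2.01 Å long (0.04). The point at 99% of that stretch is not the path's end: its energy stands 13.9 kcal/mol above the minimum at the product end of the path. The step as drawn comes out at a -20.6 kcal/mol reaction energy in electronic energy between the minima at the two ends of the path at B3LYP-D3(BJ)/def2-SVP in the gas phase.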